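The question: what does the step `C[C:8]#[N+:6][CH2-:1].C/[CH:5]=[CH:2]/C1CCC1>>C[C:8]1=[N:6][CH2:1][C@@H:5](C)[C@@H:2]1C1CCC1` do to its bonds, and what does it cost?

On the left, C8 carries a methyl group and is joined by a triple bond to N6, which bears a positive formal charge. N6 is joined to C1, a methylene end with a negative formal charge. In the alkene, C5 bears a methyl group and C2 a cyclobutyl group, and the double bond between them is drawn trans. Partner A is `[CH2-:1][N+:6]#[C:8]C`, which bears C1, N6 and C8, and partner B is `C/[CH:5]=[CH:2]/C1CCC1`, which bears C2 and C5.

The step drawn here, read from left to right, is a 1,3-dipolar cycloaddition of a nitrile ylide to an alkene.

Two bonds form, C8-C2 and C1-C5. C2-C5 drops to a single bond, and N6-C8 drops from a triple to a double bond. The product `CC1=NC[C@@H](C)[C@@H]1C1CCC1` holds a five-membered ring.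

What can be foreseen from these drawings alone? The forecaster reasoned that the barrier would come mainly from the distortion needed to bend partner A and to pyramidalize the alkene carbons. It expected the alkyl groups on the alkene to add only a small amount to that cost. The forecaster thought that the bent carbon C8 would engage the alkene first. It reasoned that C1 would lag because charge had to flow out of it as the new bond formed. It expected C8-C2 to be the shorter and more developed bond at the transition state. It expected C1-C5 to be the longer one.

How long are the new bonds at the saddle point? The optimised structure has 2.42 Å for C8-C2 and 2.50 Å for C1-C5 at the transition state. The forecast of 2.25 Å for C8-C2 was 0.17 Å too short. The forecast of 2.55 Å for C1-C5 was 0.05 Å too long, which counts as a hit.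

How much of each new bond exists at that point? By bond order is meant the Wiberg bond order in the IAO basis, by charge the IAO charge, at B3LYP-D3(BJ)/def2-SVP. With that measure, the bond order of C8-C2 at the transition state, 0.23, and that of C1-C5, 0.24, are about the same. As for the balance between the two new bonds, the blind forecast that C8-C2 would be further along than C1-C5 at the transition state does not hold: C1-C5 and C8-C2 are about equally far along at the transition state. The calculation assigns a synchronicity of 0.98 at the transition state. Beside the new bonds stand a bond order of 1.65 for C2-C5 at the transition state and a bond order of 1.43 for C1-N6. On average the two forming bonds stand at 24% of their change in bond order. This is an early transition state, and the path runs in one stage.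

How high is the climb to this point? The level is ωB97M-V/def2-TZVP//B3LYP-D3(BJ)/def2-SVP in the gas phase, the energies are given in electronic energy and a barrier is counted from the separated molecules, unless something else is named. For the saddle point the calculation gives a barrier of 8.4 kcal/mol in electronic energy above the separated molecules at ωB97M-V/def2-TZVP//B3LYP-D3(BJ)/def2-SVP in the gas phase. The blind forecast of 11.0 kcal/mol for the barrier in electronic energy above the separated molecules at ωB97M-V/def2-TZVP//B3LYP-D3(BJ)/def2-SVP in the gas phase was 2.6 kcal/mol too high.

Where does the step end? The ring of the product has C8-C2 measuring 1.53 Å at the product end of the path and C1-C5 measuring 1.55 Å. The whole step comes out with a reaction energy of -77.4 kcal/mol in electronic energy between the separate, relaxed molecules of the two sides at ωB97M-V/def2-TZVP//B3LYP-D3(BJ)/def2-SVP in the gas phase.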